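In `C[BH-:6](C)[O+:3]=[CH:7]Cc1ccco1>>C[B:6](C)[O:3][CH2:7]Cc1ccco1` the bond to be made is H6-C7 and the bond to be broken is B6-H6. The step drawn here, read from left to right, is a hydride shift from boron to carbon in the Lewis adduct of a borane and a carbonyl compound. The reactant is one molecule with formal charges on two neighbouring atoms: B6 is negative and O3 is positive. B6 has four neighbours, namely two methyl groups, H6 and O3. O3 is joined by a double bond to C7, which bears one hydrogen and a methylene group. That methylene group links C7 to a furan ring, a five-membered ring of four carbons and one oxygen, and it is attached at a ring carbon next to the ring oxygen. H6 passes from B6 to C7, and C7-O3 drops to a single bond. The product is a neutral molecule with no formal charges. Its boron atom B6 has three neighbours, and O3 forms the link between B6 and C7. C7 has four neighbours: O3, the former H6, its original hydrogen and the methylene group. C7 and that methylene group make up a two-carbon chain between O3 and the furan ring. Barriers are told in electronic energy, at B3LYP-D3(BJ)/def2-SVP; as its zero a barrier has the reactant at its lowest located minimum; nothing was optimised in a solvent model: the gas-phase geometries are kept, and the energy in such a model is computed on them as they are. From the gas phase to a conductor-like polarizable continuum model of acetonitrile this step's barrier goes from 10.8 kcal/mol to 13.6 kcal/mol; the shift with the change of medium is +2.8 kcal/mol. Taking the 257 counted steps of the class together, eight of ten shifts lie from +2.0 kcal/mol to +3.4 kcal/mol, around a median of +2.8 kcal/mol; this step is one of the counted; it lies within that span. For a further step that belongs to this class, the barrier in the conductor-like model of acetonitrile is estimated as the one in the gas phase plus 2.8 kcal/mol; the margin on that is 0.8 kcal/mol, the farthest that the span runs from its median; no error of a continuum model is in that margin, only the spread of the shift. Put to this step, the rule gives 10.8 kcal/mol plus 2.8 kcal/mol, or 13.6 kcal/mol: to the tenth the barrier computed in the conductor-like model of acetonitrile; with nothing added the gap would be 2.8 kcal/mol.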